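What happens when this nitrone meets acrylamide, and how high is the barrier?

Take the groups on the reacting atoms, as drawn in `CC/[CH:5]=[N+:6](/C)[O-:2].NC(=O)[CH:3]=[CH2:9]>>CC[C@H:5]1[N:6](C)[O:2][CH2:9][C@H:3]1C(N)=O`. In the nitrone, C5 carries an ethyl group and one hydrogen. Its neighbour N6 carries a methyl group and a formal positive charge, and O2, bonded to N6, carries a formal negative charge. So three atoms stand in a row, C5, N6 and O2, and the two ends of that row are C5 and O2. In the acrylamide, C3 carries the primary amide group and one hydrogen, and C9 is a methylene end. A double bond joins C3 and C9, so this molecule offers two ends as well.

Now pair the ends by reading the product. C5 is bonded to C3 there, so C5-C3 forms. O2 is bonded to C9, so O2-C9 forms. Those are the two new bonds. C5-N6 drops to a single bond, and C3-C9 drops to a single bond. The formal charges on N6 and O2 stand nowhere in the product, and no atom leaves either molecule.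

Follow the ring round in the product: C5, N6, O2, C9, C3 and back to C5, which makes five atoms. The ethyl group stays on C5, the methyl group on N6 and the amide group on C3, and C9 is the methylene of the ring. C5 and C3, now neighbours, are drawn as stereocentres. At the saddle point the reacting atoms form a ring of five atoms, and its shape is exo, with the amide carbonyl group s-trans to the C3-C9 double bond.

The height of the step is something that no drawing tells, so we turn to the calculation.

Each number in a solvent rests on single points at the gas-phase geometries, in electronic energy at B3LYP-D3(BJ)/def2-SVP, and is set against the gas phase; the barrier is counted from the complex of the two partners; up to 0.5 kcal/mol counts as about the same. For this step the calculation finds a barrier of 14.4 kcal/mol in the gas phase. The conductor-like model raises the barrier by 1.1 kcal/mol in acetonitrile and raises it by 0.6 kcal/mol in toluene. SMD raises the barrier by 0.6 kcal/mol in acetonitrile and raises it by 0.4 kcal/mol in toluene: the second counts as about the same as in the gas phase. For each solvent the two continuum models, the conductor-like one and SMD, give barriers within 0.5 kcal/mol of each other. Charges are IAO charges. The labelled atoms are C5, N6 and O2 of the nitrone and C3 and C9 of the acrylamide, and at them C5-C3 and O2-C9 form, and C5-N6 and C3-C9 drop to single bonds. Signs aside, the labelled atoms bear 0.29 e less charge at the transition state than at the reactant end of the path. In every 100 steps computed alike whose labelled atoms bear over 0.10 e less charge, signs aside, at the transition state, acetonitrile in the conductor-like model lowers the barrier in 31, raises it in 34 and leaves it about the same in 35: this step belongs to the 34 with the higher barrier; in SMD acetonitrile raises this step's barrier.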